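Two bonds have to be made and one broken in `Fc1ccccc1C[C:7]#[CH:3].Cl[B:4](Cl)[Cl:1]>>Fc1ccccc1C/[C:7](=[CH:3]/[Cl:1])[B:4](Cl)Cl`: C7-B4 forms, C3-Cl1 forms, and B4-Cl1 breaks. As drawn, from left to right, this step is a haloboration of an alkyne, boron and the halogen adding to one side over four centres. What can you see in the drawing? C3 is the alkyne end that carries the hydrogen, and C7 is the alkyne carbon joined to the methylene group on the fluorinated benzene ring. B4 starts with three chlorines and ends with two, and Cl1 ends up on C3. C7-C3 is drawn as a triple bond in the reactant and as a double bond in the product.

You locate the saddle point and the minima on both sides at B3LYP-D3(BJ)/def2-SVP. That is the geometry's own level, and every other level today is a single point on those geometries. What do you want to know? How high is the barrier, what is the reaction energy, and how far does each number differ from level to level?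

For what comes now, unless the sentence names something else, read every energy as electronic energy at B3LYP-D3(BJ)/def2-SVP in the gas phase and every barrier as measured from the complex of the two partners. On these structures the calculation gives a barrier that comes to 19.4 kcal/mol above the complex of the two partners, in electronic energy at B3LYP-D3(BJ)/def2-SVP in the gas phase. And the step as a whole? Here you have a -13.9 kcal/mol reaction energy between the minima at the two ends of the path, in electronic energy at B3LYP-D3(BJ)/def2-SVP in the gas phase.

Now go through the other levels, one functional after another. Which comes first? Take the level whose name starts like the geometry's own. There you get a barrier that comes to 17.9 kcal/mol above the complex of the two partners, in electronic energy at B3LYP/6-31G(d)//B3LYP-D3(BJ)/def2-SVP in the gas phase. For the step as a whole it has a -17.5 kcal/mol reaction energy between the minima at the two ends of the path, in electronic energy at B3LYP/6-31G(d)//B3LYP-D3(BJ)/def2-SVP in the gas phase. Set against B3LYP-D3(BJ)/def2-SVP, B3LYP/6-31G(d)//B3LYP-D3(BJ)/def2-SVP lowers the barrier, counted from the complex of the two partners, by 1.5 kcal/mol; both barriers are in electronic energy in the gas phase.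

Next comes the other level that keeps the geometry's own basis set. Its answer is a barrier that comes to 15.7 kcal/mol above the complex of the two partners, in electronic energy at PBE0-D3(BJ)/def2-SVP//B3LYP-D3(BJ)/def2-SVP in the gas phase. Alongside it stands a -17.8 kcal/mol reaction energy between the minima at the two ends of the path, in electronic energy at PBE0-D3(BJ)/def2-SVP//B3LYP-D3(BJ)/def2-SVP in the gas phase. Set against B3LYP-D3(BJ)/def2-SVP, PBE0-D3(BJ)/def2-SVP//B3LYP-D3(BJ)/def2-SVP lowers the barrier, counted from the complex of the two partners, by 3.7 kcal/mol; both barriers are in electronic energy in the gas phase.

Now change functional and basis set at once. What do you find? You find a barrier that comes to 24.2 kcal/mol above the complex of the two partners, in electronic energy at M06-2X/def2-TZVP//B3LYP-D3(BJ)/def2-SVP in the gas phase. Across the step there is a -11.1 kcal/mol reaction energy between the minima at the two ends of the path, in electronic energy at M06-2X/def2-TZVP//B3LYP-D3(BJ)/def2-SVP in the gas phase. Set against B3LYP-D3(BJ)/def2-SVP, M06-2X/def2-TZVP//B3LYP-D3(BJ)/def2-SVP raises the barrier, counted from the complex of the two partners, by 4.8 kcal/mol; both barriers are in electronic energy in the gas phase.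

One level remains, with a functional and a basis set of its own. For this saddle point you get a barrier that comes to 22.1 kcal/mol above the complex of the two partners, in electronic energy at ωB97X-D/6-311+G(d,p)//B3LYP-D3(BJ)/def2-SVP in the gas phase. The step as a whole comes out with a -12.9 kcal/mol reaction energy between the minima at the two ends of the path, in electronic energy at ωB97X-D/6-311+G(d,p)//B3LYP-D3(BJ)/def2-SVP in the gas phase. Set against B3LYP-D3(BJ)/def2-SVP, ωB97X-D/6-311+G(d,p)//B3LYP-D3(BJ)/def2-SVP raises the barrier, counted from the complex of the two partners, by 2.7 kcal/mol; both barriers are in electronic energy in the gas phase.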